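`C/[CH:4]=[CH:5]\[CH2:1][O:6]/[CH:8]=[CH:3]/c1ccccn1`

Notes to self, allyl vinyl ether rearrangement. The ring in which everything happens has six atoms: C1, C5, C4, C3, C8, O6, and back to C1. In the reactant `C/[CH:4]=[CH:5]\[CH2:1][O:6]/[CH:8]=[CH:3]/c1ccccn1` five of the six links are already there; the missing link is the one between C3 and C4. The methyl group sits on C4, the pyridyl ring on C3. In the product `C[C@H:4]([CH:5]=[CH2:1])[C@H:3](c1ccccn1)[CH:8]=[O:6]` the link between O6 and C1 is gone.

Bond bookkeeping, read straight off the drawings. C3-C4 forms. O6-C1 breaks. C8-O6 rises to a double bond, which gives the aldehyde. C1-C5 rises to a double bond, which gives the terminal vinyl group. C3-C8 drops to a single bond, and C5-C4 drops to a single bond. C3 and C4 both end up as stereocentres. At the transition state the reacting atoms form a ring of six atoms, and the calculation has it as a boat.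

Questions I want answered while walking along the path. Where does the transition state lie in the stretch where the bonds change? How high is it? How long are the forming and the breaking bond there? Do these two bonds change together, or one after the other? And what is left to do close to the product end?

Conventions, so that I do not have to look them up again: barriers are counted from the minimum at the reactant end of the path; unless something else is named they are given in electronic energy, in the gas phase, at B3LYP-D3(BJ)/def2-SVP. Also, the bond orders are of Wiberg's kind, in the IAO basis and the charges are IAO charges.

Start at the top of the path, and look at the two ends of the ring there: the gap between C3 and C4 on one side, the carbon-oxygen link on the other. The calculation finds that at 38% of the stretch of the path in which the bonds change the electronic energy at B3LYP-D3(BJ)/def2-SVP in the gas phase is 29.0 kcal/mol above the minimum at the reactant end of the path, with C3-C4 at 2.52 Å (bond order 0.22), O6-C1 at 2.07 Å (0.32). This point is the saddle point itself, which means a barrier of 29.0 kcal/mol in electronic energy above the minimum at the reactant end of the path at B3LYP-D3(BJ)/def2-SVP in the gas phase. A single-point energy on the same geometry yields a barrier of 36.0 kcal/mol in electronic energy above the minimum at the reactant end of the path at ωB97M-V/def2-TZVP//B3LYP-D3(BJ)/def2-SVP in the gas phase. Worth keeping both values side by side in my head when I quote this reaction.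

Now the sequence question, which the pair of bond orders above already puts on the table. Over the whole path, along the path C3-C4 lags behind O6-C1.

Next thing to look at is the product end. There the interest is in how close C3 and C4 have come, how far O6 has moved from C1, and how much energy still remains above the starting minimum. Near the product end, at 97% of the stretch of the path in which the bonds change the electronic energy at B3LYP-D3(BJ)/def2-SVP in the gas phase is 5.8 kcal/mol above the minimum at the reactant end of the path, with C3-C4 at 1.71 Å (bond order 0.86), O6-C1 at 2.59 Å (0.02).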